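`C1CC1[NH2+:3][BH3-:7].COC[C:1](C)=[O:6]`

Let us start with what stands on the board. On nitrogen N3 sit a cyclopropyl ring, the hydrogen H3, another hydrogen and the boron B7, and B7 bears H7 and two further hydrogens. As drawn, the nitrogen has a formal plus charge and the boron a formal minus charge. In the ketone, C1 carries a methyl group and a methoxymethyl group and is double-bonded to O6. Written out, the step is `C1CC1[NH2+:3][BH3-:7].COC[C:1](C)=[O:6]>>C1CC1[NH:3][BH2:7].COC[C@H:1](C)[OH:6]`.

As drawn, from left to right, this step is a transfer of two hydrogens from an amine borane to a carbonyl group.

We mark the changes on the drawing: H3-N3 and B7-H7 break, H3-O6 and H7-C1 form, and C1-O6 drops to a single bond.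

How high should the climb be? The forecaster reasoned that the ether oxygen one carbon from C1 would draw electron density away and make C1 slightly more electrophilic. It reasoned that the cyclopropyl group on N3 would make H3 a slightly poorer proton source. The forecaster expected these two effects to roughly offset each other. The forecaster reasoned that turning the ketone into an alcohol would release energy and that the loss of two hydrogens from the amine borane would be close to thermoneutral. The forecaster concluded that the whole step would be exothermic by roughly the hydrogenation energy of the ketone.

To put a number on the climb we need a convention: unless something else is named, barriers are counted from the separated molecules and given in electronic energy, in the gas phase, at ωB97M-V/def2-TZVP//B3LYP-D3(BJ)/def2-SVP. The calculation arrives at a barrier that comes to 5.9 kcal/mol above the separated molecules, in electronic energy at ωB97M-V/def2-TZVP//B3LYP-D3(BJ)/def2-SVP in the gas phase. The blind forecast of 24.0 kcal/mol for the barrier in electronic energy above the separated molecules at ωB97M-V/def2-TZVP//B3LYP-D3(BJ)/def2-SVP in the gas phase proved 18.1 kcal/mol too high.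

Now we go through the kinds of energy, one term at a time. Zero-point energy is the vibrational energy that a molecule keeps even at absolute zero. With that term on the board we write a barrier that comes to 5.5 kcal/mol above the separated molecules, in electronic energy with zero-point energy at ωB97M-V/def2-TZVP//B3LYP-D3(BJ)/def2-SVP in the gas phase. Enthalpy brings us to a barrier that comes to 4.7 kcal/mol above the separated molecules, in enthalpy at ωB97M-V/def2-TZVP//B3LYP-D3(BJ)/def2-SVP in the gas phase. Free energy comes next, as a barrier that comes to 19.1 kcal/mol above the separated molecules, in free energy (harmonic, 1 atm) at ωB97M-V/def2-TZVP//B3LYP-D3(BJ)/def2-SVP in the gas phase. At B3LYP-D3(BJ)/def2-SVP in the gas phase, free energy (harmonic, 1 atm) in place of electronic energy raises the barrier, counted from the separated molecules, by 13.2 kcal/mol. The low modes get their own treatment, which gives a barrier that comes to 19.3 kcal/mol above the separated molecules, in free energy (low modes after Grimme, 1 atm) at ωB97M-V/def2-TZVP//B3LYP-D3(BJ)/def2-SVP in the gas phase. Then we turn to the standard state, where the harmonic treatment gives a barrier that comes to 17.2 kcal/mol above the separated molecules, in free energy (harmonic, 1 M) at ωB97M-V/def2-TZVP//B3LYP-D3(BJ)/def2-SVP in the gas phase. With the low modes treated as before, we write a barrier that comes to 17.4 kcal/mol above the separated molecules, in free energy (low modes after Grimme, 1 M) at ωB97M-V/def2-TZVP//B3LYP-D3(BJ)/def2-SVP in the gas phase.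

Where does the step lead? The calculation has a -22.1 kcal/mol reaction energy between the separate, relaxed molecules of the two sides, in electronic energy at ωB97M-V/def2-TZVP//B3LYP-D3(BJ)/def2-SVP in the gas phase. The blind forecast of -14.0 kcal/mol for the reaction energy in electronic energy between the separate, relaxed molecules of the two sides at ωB97M-V/def2-TZVP//B3LYP-D3(BJ)/def2-SVP in the gas phase proved 8.1 kcal/mol too high. The path has a -13.3 kcal/mol reaction energy between the minima at the two ends of the path, in electronic energy at ωB97M-V/def2-TZVP//B3LYP-D3(BJ)/def2-SVP in the gas phase. The board also carries a -12.6 kcal/mol reaction energy between the minima at the two ends of the path, in electronic energy at B3LYP-D3(BJ)/def2-SVP in the gas phase.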